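`O=[N+]([O-])[C:7](/[CH:1]=[CH:2]/CCC[CH:6]=[CH2:4])=[CH2:5]`

Let me pin down what has to change. Two bonds must form, C2-C6 and C5-C4, and I read them from the step itself: `O=[N+]([O-])[C:7](/[CH:1]=[CH:2]/CCC[CH:6]=[CH2:4])=[CH2:5]>>O=[N+]([O-])[C:7]1=[CH:1][C@@H:2]2CCC[C@H:6]2[CH2:4][CH2:5]1`. Nothing has to break outright. C7-C5, C2-C1 and C6-C4 each drop to a single bond. C1-C7 rises to a double bond. I check the connections next. C5, C7, C1 and C2 form a run of four carbons with alternating double and single bonds, and C7 carries the nitro group. A chain of three methylene groups ties C2 to C6, and C6-C4 is the terminal double bond. So closing C2-C6 makes a five-membered ring, and closing C5-C4 makes a six-membered ring. The product is those two rings, fused, with the nitro group still on C7.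

The step drawn here, read from left to right, is an intramolecular Diels-Alder reaction.

I fix the geometry now. The saddle point and the minima on both sides were optimised at B3LYP-D3(BJ)/def2-SVP in gas phase. The optimised saddle point has a trans ring fusion. Two questions are open. How high is the barrier? How far does that number differ from level to level?

I need the convention before any energy: here the level is B3LYP-D3(BJ)/def2-SVP in the gas phase, energies are told in electronic energy and a barrier is measured from the reactant at its lowest located minimum, save where something else is named.

I take the shifts ahead of the barriers. There are three other levels to go through: B3LYP/def2-SVP, then PBE0-D3(BJ)/def2-SVP, then PBE0-D3(BJ)/def2-TZVP. For the first of them, with B3LYP-D3(BJ)/def2-SVP as the reference, B3LYP/def2-SVP//B3LYP-D3(BJ)/def2-SVP gives a barrier, counted from the reactant at its lowest located minimum, that is 4.4 kcal/mol higher, in electronic energy in the gas phase. For the second, with B3LYP-D3(BJ)/def2-SVP as the reference, PBE0-D3(BJ)/def2-SVP//B3LYP-D3(BJ)/def2-SVP gives a barrier, counted from the reactant at its lowest located minimum, that is 2.4 kcal/mol lower, in electronic energy in the gas phase. For the third, with B3LYP-D3(BJ)/def2-SVP as the reference, PBE0-D3(BJ)/def2-TZVP//B3LYP-D3(BJ)/def2-SVP gives a barrier, counted from the reactant at its lowest located minimum, that is 1.3 kcal/mol lower, in electronic energy in the gas phase.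

Now I write down the barriers themselves, in the same order. My reference is a barrier of 17.1 kcal/mol at B3LYP-D3(BJ)/def2-SVP in the gas phase, in electronic energy, above the reactant at its lowest located minimum. Next on my list is a barrier of 21.5 kcal/mol at B3LYP/def2-SVP//B3LYP-D3(BJ)/def2-SVP in the gas phase, in electronic energy, above the reactant at its lowest located minimum. Then comes a barrier of 14.7 kcal/mol at PBE0-D3(BJ)/def2-SVP//B3LYP-D3(BJ)/def2-SVP in the gas phase, in electronic energy, above the reactant at its lowest located minimum. The list ends with a barrier of 15.8 kcal/mol at PBE0-D3(BJ)/def2-TZVP//B3LYP-D3(BJ)/def2-SVP in the gas phase, in electronic energy, above the reactant at its lowest located minimum.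

One question remains, and it concerns the far end of the step. Where does the fused product lie relative to the open chain? I keep the same four levels in the same order. I start from a -37.6 kcal/mol reaction energy at B3LYP-D3(BJ)/def2-SVP in the gas phase, in electronic energy, between the reactant and the product, each at its lowest located minimum. Next I note a -35.1 kcal/mol reaction energy at B3LYP/def2-SVP//B3LYP-D3(BJ)/def2-SVP in the gas phase, in electronic energy, between the reactant and the product, each at its lowest located minimum. Then comes a -48.5 kcal/mol reaction energy at PBE0-D3(BJ)/def2-SVP//B3LYP-D3(BJ)/def2-SVP in the gas phase, in electronic energy, between the reactant and the product, each at its lowest located minimum. I finish with a -44.3 kcal/mol reaction energy at PBE0-D3(BJ)/def2-TZVP//B3LYP-D3(BJ)/def2-SVP in the gas phase, in electronic energy, between the reactant and the product, each at its lowest located minimum.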